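Follow the step `C[N:4](C)/[C:7](N)=[N:9]\[CH:2](C)N>>C[N:4](C)[CH:2](C)N.N[C:7]#[N:9]` along its path: which bonds change, where does the transition state lie, how high is the barrier, and do the bonds change together or one after the other?

In the reactant `C[CH:2](N)/[N:9]=[C:7](/N)[N:4](C)C`, C7 carries three nitrogens: N4 with its two methyl groups, an amino group, and N9 through the double bond. N9 is also bonded to C2, and C2 bears a methyl group, an amino group and a hydrogen. The products as drawn are `C[CH:2](N)[N:4](C)C`, where N4 stands on C2, and `[N:9]#[C:7]N`, where C7 holds its amino group and N9 through a triple bond.

Set side by side, the drawings give the list of changes. Two bonds break and one forms: C2-N4 forms, C2-N9 breaks and N4-C7 breaks. C7-N9 is drawn double on the reactant side and triple on the product side. The dimethylamino group passes from C7 to C2, and C7 leaves with N9 as one fragment. C7 has three nitrogen neighbours in the reactant and two in the product. C2 has two in both, N9 giving way to N4. Every hydrogen stays on its atom. At the transition state the reacting atoms form a ring of four atoms: C2, N4, C7 and N9.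

The drawings name the bonds and leave the path open. Where along it does the transition state lie? How high does it stand? Does one bond move ahead of the others?

Unless something else is named, an energy here is an electronic energy at B3LYP-D3(BJ)/def2-SVP in the gas phase, and a barrier is counted from the minimum at the reactant end of the path. The bond orders are of Wiberg's kind, in the IAO basis.

The path starts from the reactant, and the quantities to watch are the three distances C2-N4, C2-N9 and N4-C7 with their bond orders. In the calculation, 1% into the stretch of the path in which the bonds change, the electronic energy at B3LYP-D3(BJ)/def2-SVP in the gas phase stands at 12.1 kcal/mol above the minimum at the reactant end of the path; C2-N4 is 2.61 Å long (bond order 0.02), C2-N9 is 1.50 Å long (0.95), N4-C7 is 1.41 Å long (0.98).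

The next place to look is the saddle point. Where does it sit in the stretch? The calculation finds that the transition state lies at 45% of the stretch of the path in which the bonds change, and judged by how far the bond changes have come, the transition state is central. The ring of C2, N4, C7 and N9 is the thing to look at in this structure. Here, 45% into the stretch of the path in which the bonds change, the electronic energy at B3LYP-D3(BJ)/def2-SVP in the gas phase stands at 73.0 kcal/mol above the minimum at the reactant end of the path; C2-N4 is 2.36 Å long (bond order 0.24), C2-N9 is 2.53 Å long (0.19), N4-C7 is 1.52 Å long (0.81).

How high does this structure stand above the reactant? The calculated climb comes out as a barrier in electronic energy above the minimum at the reactant end of the path at B3LYP-D3(BJ)/def2-SVP in the gas phase that comes to 73.0 kcal/mol. Beside it stands a barrier in electronic energy above the minimum at the reactant end of the path at ωB97M-V/def2-TZVP//B3LYP-D3(BJ)/def2-SVP in the gas phase that comes to 75.4 kcal/mol.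

Now the sequence. Does C2-N9 go on its own ahead of the other two bonds, or do all three change together? Along the path C2-N9 changes before C2-N4, and along the path N4-C7 lags behind C2-N9. Does the energy profile break into stages? In the calculation, the path runs in one stage.

That leaves the far side of the stretch. What remains of the link between N4 and C7 there, and what has become of the link between N4 and C2? On the computed path, 99% into the stretch of the path in which the bonds change, the electronic energy at B3LYP-D3(BJ)/def2-SVP in the gas phase stands at 30.2 kcal/mol above the minimum at the reactant end of the path; C2-N4 is 1.53 Å long (bond order 0.90), C2-N9 is 2.96 Å long (0.00), N4-C7 is 2.19 Å long (0.15). The point at 99% of that stretch is not the path's end: its energy stands 21.1 kcal/mol above the minimum at the product end of the path. The step carries a reaction energy of 9.1 kcal/mol in electronic energy between the minima at the two ends of the path at B3LYP-D3(BJ)/def2-SVP in the gas phase.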